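Which groups sit at the reacting atoms of `COC(=O)[CH:9]=[N+:2]=[N-:6].CCN(C)[C:7]#[N:5]>>CCN(C)[C:7]1=[N:5][N:6]=[N:2][C@@H:9]1C(=O)OC`? C9 of the diazo compound carries one hydrogen and the methyl ester group, bound through the carbonyl carbon, and it is doubly bonded to N2. C7 of the nitrile carries an amino nitrogen bearing one ethyl and one methyl group, and it is triply bonded to N5.

As drawn, from left to right, this step is a 1,3-dipolar cycloaddition of a diazo compound to a nitrile.

What is each molecule? On the left, `COC(=O)[CH:9]=[N+:2]=[N-:6]` is an open chain that ends in N2 and N6, with a formal positive charge on N2 and a formal negative charge on N6. Beside it stands `CCN(C)C#N`, which has no formal charges. On the right, `CCN(C)C1=NN=N[C@@H]1C(=O)OC` is one molecule with a ring of five atoms, three nitrogens and two carbons, and it has no formal charges.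

Which bonds are new? Two bonds form: C9-C7 joins the two carbons, and N6-N5 joins the two nitrogen ends.

Which bonds are gone? None breaks as drawn. C9-N2 drops to a single bond, and C7-N5, triple in the nitrile, is a double bond in the product.

What has C9 become? It is a ring carbon bonded to N2, C7, its hydrogen and the ester carbon, and it is drawn with one defined configuration.

Electronic energies in the gas phase are used throughout; by reaction energy is meant the difference between the separate, relaxed molecules of the two sides; both levels are run on one set of geometries, from B3LYP-D3(BJ)/def2-SVP.

For this step the calculation gives a reaction energy of -16.9 kcal/mol at B3LYP-D3(BJ)/def2-SVP and of -11.2 kcal/mol at B3LYP-D3(BJ)/def2-TZVP; the shift is +5.7 kcal/mol.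

Over 63 counted steps of this class, the median shift is +4.6 kcal/mol and eight of ten fall between +3.6 kcal/mol and +6.5 kcal/mol; among those counted, this step lies inside that span.

With a further step of this class in hand, its reaction energy at B3LYP-D3(BJ)/def2-SVP plus 4.6 kcal/mol stands for the one at B3LYP-D3(BJ)/def2-TZVP; 1.9 kcal/mol is the margin, as far as that span reaches from the median; the margin tells how well the one level can stand in for the other in this class, not how accurate either is.

Worked on this step, -16.9 kcal/mol plus 4.6 kcal/mol makes -12.3 kcal/mol; at B3LYP-D3(BJ)/def2-TZVP the calculation gives -11.2 kcal/mol, a gap of 1.1 kcal/mol, inside the margin. On the same geometries the more reliable ωB97M-V/def2-TZVP gives this step a reaction energy of -18.9 kcal/mol.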